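`CC[C:4](=[CH2:3])[C:2](=[OH+])/[CH:7]=[CH:9]/C(F)(F)F`

Which bonds have to be made and broken, from C3 to C9 and along the chain of atoms between them, in `CC[C:4](=[CH2:3])[C:2](=[OH+])/[CH:7]=[CH:9]/C(F)(F)F>>CC[C+:4]1[CH2:3][C@@H:9](C(F)(F)F)[CH:7]=[C:2]1O`? The step drawn here, read from left to right, is a Nazarov cyclisation.

C3-C9 is the one new bond, and it joins the two ends of a chain of five carbons: C3, C4, C2, C7, C9. No bond breaks as drawn. C3-C4 drops to a single bond. C7-C9 drops to a single bond. C2-C7 rises to a double bond.

What is the molecule on the left? It is a cation, `[CH2:3]=[C:4](CC)[C:2](=[OH+])/[CH:7]=[CH:9]/C(F)(F)F`, with one positive charge drawn on its oxygen. That oxygen carries a hydrogen and stands on C2 by a double bond. C2 is the middle of the chain, with an alkene arm on each side: C4 and C3 on one, C7 and C9 on the other.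

What sits at the reacting atoms? C3 is a methylene end with two hydrogens. C4 carries the ethyl group. C7 carries one hydrogen. C9 carries one hydrogen and the trifluoromethyl group, and the double bond between C7 and C9 is drawn trans, with C2 and the trifluoromethyl group on opposite sides of it.

Do any hydrogens change place? None do: each carbon and the oxygen carry the same hydrogens on both sides as drawn.

What is new in the molecule on the right, `CC[C+:4]1[CH2:3][C@@H:9](C(F)(F)F)[CH:7]=[C:2]1O`? It holds a five-membered carbon ring. C3-C9 closes it. The positive charge is drawn on C4, which keeps its ethyl group. C2 now bears a hydroxyl group and shares the ring's double bond with C7. C9 is a stereocentre, drawn as a single configuration.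

The geometries come from B3LYP-D3(BJ)/def2-SVP; the barriers, electronic energies in the gas phase, count from the reactant at its lowest located minimum. At M06-2X/def2-TZVP this step's barrier is 18.2 kcal/mol, at ωB97M-V/def2-TZVP 17.3 kcal/mol: a move by -0.9 kcal/mol. In its class, 130 steps computed alike, the same change comes to -0.7 kcal/mol in the median and to between -1.4 kcal/mol and -0.2 kcal/mol in eight of ten: this step lies inside that span. The barrier at M06-2X/def2-TZVP with the class's median added came within 0.7 kcal/mol of the barrier at ωB97M-V/def2-TZVP in eight of ten or more of these steps: allow for as much on a next step of the class. This step's own sum, 17.5 kcal/mol, misses its barrier at ωB97M-V/def2-TZVP by 0.2 kcal/mol: within the allowance; taken as it is, the barrier at M06-2X/def2-TZVP misses that at ωB97M-V/def2-TZVP by 0.9 kcal/mol; this step is itself among the 130 steps counted.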